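In `CC(C)(C)[C:1]1=[CH:4][C@:2]2(C)[N:11]=[N:9][C@H:3]1[N:5]=[N:7]2>>CC(C)(C)[c:1]1[cH:3][n:9][n:11][c:2](C)[cH:4]1.[N:5]#[N:7]`, the bonds to break are C2-N7 and N5-C3. The step drawn here, read from left to right, is a retro-Diels-Alder loss of dinitrogen from the bicyclic adduct of an azine and an alkyne. The starting material is a bicycle with C2 and C3 as its two bridgeheads. Three bridges of two atoms each run between them: N5 and N7 joined by a double bond, N9 and N11 joined by a double bond, and C1 and C4 joined by a double bond. C2 carries a methyl group and is bonded to N7, N11 and C4. C3 carries a hydrogen and is bonded to N5, N9 and C1. The tert-butyl group sits on C1, and C4 carries a hydrogen. The product side has two molecules. One is dinitrogen, made of N5 and N7, and N7-N5 rises to a triple bond. The other is a pyridazine, a six-membered ring with two neighbouring nitrogens and with a methyl group and a tert-butyl group on its carbons. The step makes no bond between atoms that were unjoined in the bicycle. In the pyridazine, C2-N11, C2-C4, C3-N9 and C3-C1 gain double-bond character, and N9-N11, drawn double in the bicycle, is a ring bond like its neighbours. The geometries come from B3LYP-D3(BJ)/def2-SVP and stay the same at both levels; each reaction energy is taken between the separate, relaxed molecules of the two sides; all energies are electronic energies in the gas phase. This step's reaction energy is -63.0 kcal/mol at B3LYP/def2-SVP and -57.7 kcal/mol at B3LYP-D3(BJ)/def2-SVP: a shift of +5.3 kcal/mol. Among the 44 steps counted for this class, the shift has a median of +5.1 kcal/mol, eight of ten from +5.0 kcal/mol to +5.3 kcal/mol; this step is among those counted and lies at the upper end of that span. On a further step of the class, the reaction energy at B3LYP-D3(BJ)/def2-SVP is estimated as the one at B3LYP/def2-SVP plus 5.1 kcal/mol, usually to within 0.2 kcal/mol, that span's farthest reach from its median; the margin tells how well the one level can stand in for the other in this class, not how accurate either is. Worked on this step, -63.0 kcal/mol plus 5.1 kcal/mol makes -57.9 kcal/mol; the value computed at B3LYP-D3(BJ)/def2-SVP is -57.7 kcal/mol; the difference, 0.2 kcal/mol, is inside the margin.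

How often such an estimate holds was counted on some computed cases of the class; for further cases it may hold less often.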